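`[CuH:3]<-1(<-[CH:4](=[CH2:1]1)[C@@H]1O[C@H]1/C=C/C#CC#CC#CC)<-[C]1N(c2c(C)cc(C)cc2C)C=CN1c1c(cc(cc1C)C)C`

The epoxide ring stays the same on both sides of the step, and both of its carbons keep their drawn configuration. The chain on that ring stays too, with its alkene, its triple bonds and the methyl group at its end. The ring bound to Cu3 stays as well, with an aryl group on each nitrogen. Here is the step: `[CuH:3]<-1(<-[CH:4](=[CH2:1]1)[C@@H]1O[C@H]1/C=C/C#CC#CC#CC)<-[C]1N(c2c(C)cc(C)cc2C)C=CN1c1c(cc(cc1C)C)C>>[Cu:3](<-[C]1N(c2c(cc(cc2C)C)C)C=CN1c1c(cc(C)cc1C)C)[CH2:1][CH2:4][C@@H]1O[C@H]1/C=C/C#CC#CC#CC`

In the starting complex Cu3 carries a dimesityl imidazolylidene carbene. Cu3 also carries H3 and holds the alkene C1-C4 side-on. C4 bears the epoxide ring, and C1 is a terminal methylene carbon. As drawn, the step is an insertion of an alkene into a copper-hydrogen bond that leaves copper on the end carbon. By the drawing, C4-H3 forms while Cu3-H3 and Cu3-C4 break. After the step, Cu3 carries an alkyl group: C1 is bonded to C4, and C4 is bonded to the epoxide ring. Behind the geometries and energies stands a neural network potential, OrbMol v2; the potential was trained to reproduce ωB97M-V/def2-TZVPD, and a small network, taught at that level on copper hydride insertions that leave copper on the inner carbon and on like steps at other metals, but on none that leave copper on the end carbon, corrected both geometries and energies.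

I still have questions. Which carbon takes H3, and who decided that? The drawing set the direction of addition, the calculation did not find it, and the direction with Cu3 on C4 is not told here. Does another part of this molecule compete for the hydride? No other reactive group of the molecule was tried. What happens around this step in the cycle? Just this step of the cycle was computed. Which spin state am I reading? All three points were computed as singlets.

Now the shape. How far along is H3 at the transition state? C4-H3 is 1.58 Å in the transition state, and Cu3-H3 goes from 1.58 Å before the step to 1.63 Å at the saddle. Has Cu3 let go of C4 by then? Cu3-C4 is 2.04 Å before the step and 2.03 Å at the saddle. Does the alkene still look like an alkene? C4-C1 moves from 1.38 Å before the step to 1.45 Å at the saddle. Can I quote lengths after the step? No bond lengths are quoted for the end, as too few were checked.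

I turn to the energies. Gas-phase electronic energy is meant, counted from the first minimum. I read a climb of 17.5 kcal/mol to the saddle point. The path started from a single starting conformer. The second minimum sits 17.5 kcal/mol below the first. That gives a barrier that comes to 35.0 kcal/mol for the way back. One last item goes in my notes. Electronic energies include no zero-point energy, and a hydrogen moves in this step.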